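The step, with its reacting atoms labelled, is `CC(=O)[C:5](C)=[N+:1]=[N-:9].N#CC[N:2]=[CH2:8]>>CC(=O)[C@@:5]1(C)[N:1]=[N:9][N:2](CC#N)[CH2:8]1`.

As drawn, from left to right, this step is a 1,3-dipolar cycloaddition of a diazo compound to an imine.

What sits at the reacting atoms? In the diazo compound, C5 carries a methyl group and an acetyl group. N1 bears the formal plus charge, and N9, the terminal nitrogen, bears the formal minus charge. In the imine, C8 is a methylene end with two hydrogens, and N2 carries a cyanomethyl group.

Which bonds are new on the product side? The product is one neutral molecule with a five-membered ring. Two bonds form: C5-C8 joins the diazo carbon to the imine carbon, and N9-N2 joins the terminal nitrogen to the imine nitrogen.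

Which bonds are gone? No pair of bonded atoms comes apart, and no atom leaves either molecule. C5-N1 drops to a single bond. C8-N2 drops to a single bond.

What becomes of the charges and of C5? The formal charges on N1 and N9 are gone on the product side. C5 has three non-hydrogen neighbours in the diazo compound and four in the product, where it is drawn with a defined configuration.

The class is one in which two molecules become one; the two reaction energies told here are taken between the separate, relaxed molecules of the two sides, as the product side's energy less the reactant side's; geometries, harmonic frequencies and energies are all computed at B3LYP-D3(BJ)/def2-SVP in the gas phase.

The electronic reaction energy of this step, -21.1 kcal/mol, becomes -16.8 kcal/mol with zero-point energy: the correction amounts to +4.3 kcal/mol.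

Zero-point energy is what vibrations hold even at absolute zero; where two molecules join, part of their translation and rotation turns into new vibrations, which add to the product side's zero-point energy.

Whatever the class, over 22,029 computed steps in which two molecules become one, the largest with 28 non-hydrogen atoms, the corrections have their median at +4.5 kcal/mol; +3.4 kcal/mol to +5.6 kcal/mol holds four in five; where no class is known, add 4.5 kcal/mol to the electronic reaction energy and keep a margin of 1.1 kcal/mol. That margin comes from the classes counted, most of them cycloadditions, and holds less often outside them.

In this one class 68 steps are counted: median correction +4.9 kcal/mol, four fifths of them between +4.3 kcal/mol and +5.5 kcal/mol; this step's own correction lies at the lower end of that range.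

The reaction energy with zero-point energy of a further step of this class is estimated by its electronic reaction energy plus 4.9 kcal/mol, the margin being 0.6 kcal/mol, that range's farthest reach from its median; it is the correction's spread that the margin measures: how accurate the reaction energy is at this level is another matter.

This step by the coarser rule: -16.6 kcal/mol, against -16.8 kcal/mol from the calculation, a gap of 0.2 kcal/mol, inside that rule's margin of 1.1 kcal/mol.

The class's rule, worked likewise: -21.1 kcal/mol plus 4.9 kcal/mol gives -16.2 kcal/mol, 0.6 kcal/mol from the computed -16.8 kcal/mol, inside the class's margin of 0.6 kcal/mol; of the two the rule by the count of molecules lands nearer.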